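Question: for the step `CC(C)[CH2:9][C:8]#[N:6]>>CC(C)[CH2:9][N+:6]#[C-:8]`, how high is the barrier, and how does that number move when the saddle point and the minima on both sides, once optimised, are taken to other levels of theory?

Answer. The structures come before any energy. In the reactant `CC(C)[CH2:9][C:8]#[N:6]` the methylene carbon C9 carries an isopropyl group on one side and the cyano carbon C8 on the other. C8 is triply bonded to the terminal nitrogen N6, and no atom bears a formal charge. In the product `CC(C)[CH2:9][N+:6]#[C-:8]` the same methylene carbon is bonded to N6, which now bears a formal positive charge, and C8 has become the terminal atom with a formal negative charge. The triple bond between C8 and N6 is drawn in both structures. The isopropyl group is attached to C9 throughout and takes no part in the bond changes. Two bonds change: C9-C8 breaks and C9-N6 forms. At the saddle point the reacting atoms C9, C8 and N6 form a ring of three atoms.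

How high does the molecule have to climb to reach this ring, and where does the product lie relative to the reactant? As for conventions, what follows is electronic energy at B3LYP-D3(BJ)/def2-SVP in the gas phase wherever nothing else is named, with each barrier counted from the minimum at the reactant end of the path. For the climb the calculation gives a barrier of 63.6 kcal/mol in electronic energy above the minimum at the reactant end of the path at B3LYP-D3(BJ)/def2-SVP in the gas phase. For the change between the two ends it gives a reaction energy of 20.0 kcal/mol in electronic energy between the minima at the two ends of the path at B3LYP-D3(BJ)/def2-SVP in the gas phase.

What happens to these numbers at the other levels, each evaluated as a single point? The level closest in name comes next, the same functional and basis set with the dispersion term left off. Here the calculation gives a barrier of 63.9 kcal/mol in electronic energy above the minimum at the reactant end of the path at B3LYP/def2-SVP//B3LYP-D3(BJ)/def2-SVP in the gas phase, and going from B3LYP-D3(BJ)/def2-SVP to B3LYP/def2-SVP//B3LYP-D3(BJ)/def2-SVP, in electronic energy in the gas phase, moves the barrier, counted from the minimum at the reactant end of the path, by 0.3 kcal/mol, which counts as about the same. The reaction energy found there is a reaction energy of 20.2 kcal/mol in electronic energy between the minima at the two ends of the path at B3LYP/def2-SVP//B3LYP-D3(BJ)/def2-SVP in the gas phase.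

Next comes another functional with another basis set. The calculation yields a barrier of 59.4 kcal/mol in electronic energy above the minimum at the reactant end of the path at M06-2X/def2-TZVP//B3LYP-D3(BJ)/def2-SVP in the gas phase. Against the level of the geometries, going from B3LYP-D3(BJ)/def2-SVP to M06-2X/def2-TZVP//B3LYP-D3(BJ)/def2-SVP, in electronic energy in the gas phase, lowers the barrier, counted from the minimum at the reactant end of the path, by 4.2 kcal/mol. Between the ends of the path it finds a reaction energy of 20.2 kcal/mol in electronic energy between the minima at the two ends of the path at M06-2X/def2-TZVP//B3LYP-D3(BJ)/def2-SVP in the gas phase.

The remaining functional shares that basis set. For the two ends the calculation gives a reaction energy of 20.6 kcal/mol in electronic energy between the minima at the two ends of the path at ωB97M-V/def2-TZVP//B3LYP-D3(BJ)/def2-SVP in the gas phase. For the climb it gives a barrier of 58.6 kcal/mol in electronic energy above the minimum at the reactant end of the path at ωB97M-V/def2-TZVP//B3LYP-D3(BJ)/def2-SVP in the gas phase. Set against the starting level, going from B3LYP-D3(BJ)/def2-SVP to ωB97M-V/def2-TZVP//B3LYP-D3(BJ)/def2-SVP, in electronic energy in the gas phase, lowers the barrier, counted from the minimum at the reactant end of the path, by 5.0 kcal/mol.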